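The forecaster's first thought, as I retell it to myself: the forecaster pictured a four-center fragmentation in which the methoxy oxygen moves over while a nitrile is let go. I want to check that picture against the drawing before I go on.

I start from `[H]/N=[C:4](C)/[N:5]=[C:8](/C)[O:6]C`. C4 carries a methyl group and the imine nitrogen with its hydrogen. C4 is bonded to N5. N5 is doubly bonded to C8. C8 carries a methyl group and O6, and O6 carries a methyl group of its own. The products are `[H]/N=[C:4](\C)[O:6]C` and `C[C:8]#[N:5]`. I read off what has to happen. C4-O6 forms. C4-N5 breaks. C8-O6 breaks. N5 and C8 leave as the nitrile. The four atoms C4, N5, C8 and O6 close a ring of four atoms at the transition state. That much is only bookkeeping.

Now the forecaster's reasoning. The forecaster reasoned that a ring of this size at the saddle point would normally be expensive. It reasoned that the lone pairs on the migrating oxygen could take up the new bond while the old one was still partly intact, and that this would soften the cost. The forecaster thought the driving force would be considerable, since a triple bond between carbon and nitrogen is made. The forecaster argued that the methyl groups should steady any positive character building up on the two carbons. From all this the forecaster expected a barrier high in absolute terms but below that of an ordinary thermal four-center rearrangement. For the geometry, the forecaster expected both breaking bonds to be stretched but not yet severed. It thought that making and breaking would be roughly balanced, and that the nitrile character would be only partly developed. The transition state should therefore be central.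

I move on to the calculation, geometry before energy. How long are the breaking bonds at the start, and how long at the saddle point? I take the bond to nitrogen. The optimised structures have C4-N5 measuring 1.40 Å at the reactant end of the path and C4-N5 measuring 1.93 Å at the transition state. On this distance, the forecast of 1.85 Å for C4-N5 came out 0.08 Å too short, which counts as a hit.

Next the bond from the imidate carbon to oxygen. Here I find C8-O6 measuring 1.37 Å at the reactant end of the path and C8-O6 measuring 1.67 Å at the transition state. The forecast of 1.80 Å for C8-O6 came out 0.13 Å too long, which counts as a hit.

The new bond completes the ring. The saddle point shows C4-O6 measuring 1.73 Å, and the path ends with C4-O6 measuring 1.36 Å at the product end of the path. The saddle point carries a single imaginary frequency of 683i cm-1. Which stretches move in that mode? C8-O6 makes up 41% of the stretching of the three forming and breaking bonds in the imaginary mode, and C4-N5 makes up 31% of the stretching of the three forming and breaking bonds in the imaginary mode. I also note that the path runs in one stage.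

How far along is the bonding? I need a convention: by bond order is meant the Wiberg bond order in the IAO basis, by charge the IAO charge, at B3LYP-D3(BJ)/def2-SVP. Then C4-O6 has covered 51% of the way to its product bond order at the transition state. C4-N5 has covered 63% of the way to its product bond order, and C8-O6 has covered 46% of the way to its product bond order. The bond within the departing nitrile has a C8-N5 bond order of 2.24. As a summary figure, the three forming and breaking bonds have made 53% of their change in bond order on average. Where the saddle point lies on the path is then the question: the blind forecast that the transition state would be central holds: the saddle point is central.

The energy is left. I fix the terms once: energies are given in electronic energy at M06-2X/def2-TZVP//B3LYP-D3(BJ)/def2-SVP in the gas phase, unless something else is named, and a barrier is counted from the minimum at the reactant end of the path. The end points of the path are separated by a reaction energy in electronic energy between the minima at the two ends of the path at M06-2X/def2-TZVP//B3LYP-D3(BJ)/def2-SVP in the gas phase that comes to -4.9 kcal/mol. Then the height of the climb. I look at two other levels to see the spread. One has a barrier of 68.1 kcal/mol in electronic energy above the minimum at the reactant end of the path at B3LYP-D3(BJ)/def2-SVP in the gas phase. Another has a barrier of 67.6 kcal/mol in electronic energy above the minimum at the reactant end of the path at ωB97M-V/def2-TZVP//B3LYP-D3(BJ)/def2-SVP in the gas phase. The reference calculation yields a barrier of 69.4 kcal/mol in electronic energy above the minimum at the reactant end of the path at M06-2X/def2-TZVP//B3LYP-D3(BJ)/def2-SVP in the gas phase. Against that number, the blind forecast of 38.0 kcal/mol for the barrier in electronic energy above the minimum at the reactant end of the path at M06-2X/def2-TZVP//B3LYP-D3(BJ)/def2-SVP in the gas phase came out 31.4 kcal/mol too low.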